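What the forecaster had before it were the structures, the bonds that change, the level, the medium and the question asked; it had no number from the calculation. The reaction as drawn is `c12ccccc1nc(n2-c1[c:3]([O-:9])cc(N)cc1)N.[CH3:4][Br:2]>>[O:9]([c:3]1c(ccc(N)c1)-n1c2c(nc1N)cccc2)[CH3:4].[Br-:2]`. As drawn, the step is an SN2 attack on an alkyl halide by an aryloxide. The substrate is an anion with its formal charge drawn on O9, the oxygen on ring carbon C3. The bromomethane offers C4, a methyl carbon bearing Br2. In the drawn product O9 is bonded to C4 and bromide stands alone, so one bond forms, O9-C4, and one breaks, C4-Br2.

The forecaster pictured O9 attacking C4 opposite the departing bromide. It reasoned that a bare anion and a polar alkyl halide would attract each other strongly. The forecaster expected the electronic saddle point to lie close to the separated reactants or slightly below them. Joining two species should then cost translational and rotational entropy, and the forecaster argued that this cost would supply the positive part of the barrier. The forecaster judged a delocalised aryl oxide to be a weaker nucleophile than an alkoxide. It thought the amino group on the neighbouring ring unit could steady the oxygen of the anion and so raise the barrier somewhat. The forecaster inferred a single value for the barrier from these terms. The forecaster expected the C4-Br2 bond to be stretched at the transition state. It expected the forming O9-C4 bond to be long there, well beyond its final length.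

Both energies and geometries were computed with a neural network potential, OrbMol v2. Counting starts at the separated molecules, with gas-phase free energy (298 K, 1 atm, Grimme's treatment of low modes), unless said otherwise. The calculation arrives at a 17.6 kcal/mol barrier. The blind forecast of 11.0 kcal/mol for the barrier ended up 6.6 kcal/mol too low. For the step as a whole there is a reaction energy of 1.2 kcal/mol between the separate, relaxed molecules of both sides. A single initial conformer lies behind the barrier.

Next come the bonds themselves, and Wiberg bond orders and charges are those of GFN2-xTB. Around the reacting centre the computation shows a bond order of 0.36 for O9-C4 in the transition structure, a bond order of 0.55 for C4-Br2 and a bond order of 1.28 for C3-O9. The atoms O9, C4 and Br2 form an angle O9-C4-Br2 of 177° at the transition state. Between the two partners, the substrate has given up charge at the transition state, and the bromomethane has taken up charge at the saddle point.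

In the reactant, the bromomethane has C4-Br2 of length 1.96 Å at the path's reactant end. The optimised saddle point has C4-Br2 measuring 2.37 Å in the transition state. The forecast of 2.31 Å for C4-Br2 ended up 0.06 Å too short. Turning to the bond to oxygen, the product has O9-C4 at 1.43 Å in the path's last minimum. The saddle point has O9-C4 measuring 2.00 Å at the transition state. The forecast of 2.02 Å for O9-C4 proved 0.02 Å too long. The potential approximates ωB97M-V with def2-TZVPD. The uphill reaction energy belongs to the gas phase, where nothing solvates the small halide ion; in a polar solvent such an alkylation as a rule runs downhill.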